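`COc1cccc([S@:7]([CH2:6][CH:2]=[CH2:1])=[O:5])c1`

The sulfur atom S7 of `[CH2:1]=[CH:2][CH2:6][S@:7](=[O:5])c1cccc(OC)c1` carries three groups: the oxygen O5, an aryl ring with a methoxy group meta to the sulfur, and an allyl chain attached through its methylene carbon C6. C6 is bonded to C2, and C2 is double-bonded to the terminal carbon C1. Drawn in full, the step is `COc1cccc([S@:7]([CH2:6][CH:2]=[CH2:1])=[O:5])c1>>COc1cccc([S:7][O:5][CH2:1][CH:2]=[CH2:6])c1`. C1-O5 forms and C6-S7 breaks, while C2-C6 rises to a double bond and C1-C2 drops to a single bond. The reacting atoms form a ring of five atoms at the transition state.

The step drawn here, read from left to right, is a [2,3]-sigmatropic rearrangement of an allylic sulfoxide or selenoxide (the Mislow-Evans type).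

The forecaster reasoned that the meta methoxy group should have little influence and that the unsubstituted allyl fragment should give no extra stabilization at either terminus. It expected the cost to come from stretching the polarized carbon-sulfur bond and from losing sulfur-oxygen double-bond character. It thought the concerted nature of the shift would ease that cost. The forecaster judged that the sulfoxide should be the lower side of the step. It reasoned that the product would trade the strong sulfur-oxygen bond for a weaker single bond and a carbon-oxygen bond at the expense of a carbon-sulfur bond. It concluded that the step would run uphill.

How high is the saddle point? For what comes next, barriers are counted from the reactant at its lowest located minimum; unless something else is named they are given in electronic energy, in the gas phase, at ωB97M-V/def2-TZVP//B3LYP-D3(BJ)/def2-SVP. The calculation gives a barrier of 25.2 kcal/mol in electronic energy above the reactant at its lowest located minimum at ωB97M-V/def2-TZVP//B3LYP-D3(BJ)/def2-SVP in the gas phase. The blind forecast of 24.0 kcal/mol for the barrier in electronic energy above the reactant at its lowest located minimum at ωB97M-V/def2-TZVP//B3LYP-D3(BJ)/def2-SVP in the gas phase came out 1.2 kcal/mol too low, which counts as a hit.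

That figure is one of several that describe the same saddle point. Counting zero-point energy gives a barrier of 24.6 kcal/mol in electronic energy with zero-point energy above the reactant at its lowest located minimum at ωB97M-V/def2-TZVP//B3LYP-D3(BJ)/def2-SVP in the gas phase. The next kind of energy brings a barrier of 24.2 kcal/mol in enthalpy above the reactant at its lowest located minimum at ωB97M-V/def2-TZVP//B3LYP-D3(BJ)/def2-SVP in the gas phase. The free energy of activation is the difference in free energy between the transition state and the reactant. With the low modes treated after Grimme and the other standard state in place, the step has a barrier of 25.1 kcal/mol in free energy (low modes after Grimme, 1 M) above the reactant at its lowest located minimum at ωB97M-V/def2-TZVP//B3LYP-D3(BJ)/def2-SVP in the gas phase.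

The level of theory is a separate choice. Across the levels compared, on the geometries optimised at B3LYP-D3(BJ)/def2-SVP, the saddle point's and those of the minima on both sides, the barrier in electronic energy above the reactant at its lowest located minimum in the gas phase comes to 13.1 kcal/mol at B3LYP-D3(BJ)/def2-SVP, 18.9 kcal/mol at B3LYP-D3(BJ)/def2-TZVP, 19.7 kcal/mol at M06-2X/6-31G(d), 16.3 kcal/mol at PBE0-D3(BJ)/def2-SVP and 25.2 kcal/mol at ωB97M-V/def2-TZVP. With the same functional and a new basis set, set against B3LYP-D3(BJ)/def2-SVP, B3LYP-D3(BJ)/def2-TZVP//B3LYP-D3(BJ)/def2-SVP raises the barrier, counted from the reactant at its lowest located minimum, by 5.8 kcal/mol, both in electronic energy in the gas phase.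

Continuum media come last. For acetonitrile, going from the gas phase to a conductor-like polarizable continuum model of acetonitrile at B3LYP-D3(BJ)/def2-SVP, in electronic energy, raises the barrier, counted from the reactant at its lowest located minimum, by 2.2 kcal/mol. For toluene, going from the gas phase to a conductor-like polarizable continuum model of toluene at B3LYP-D3(BJ)/def2-SVP, in electronic energy, raises the barrier, counted from the reactant at its lowest located minimum, by 1.2 kcal/mol.

The step leads to the rearranged product. The path ends on a 0.2 kcal/mol reaction energy in electronic energy between the minima at the two ends of the path at ωB97M-V/def2-TZVP//B3LYP-D3(BJ)/def2-SVP in the gas phase. The blind forecast of 7.0 kcal/mol for the reaction energy in electronic energy between the separate, relaxed molecules of the two sides at ωB97M-V/def2-TZVP//B3LYP-D3(BJ)/def2-SVP in the gas phase came out 6.8 kcal/mol too high.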